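The question is how high the barrier of this step stands, and what happens to that figure when the kind of energy and the level of theory are changed.

In `[CH2:4]=[N+:2]1CCC(=O)[N-:8]1` the methylene end C4 is double-bonded to the ring nitrogen N2, which carries the formal positive charge. N2 is bonded to N8, which carries the formal negative charge and stands next to the ring carbonyl group. In `[CH:7]#[C:5]CC(=O)OC` the terminal carbon C7 carries one hydrogen, and the internal carbon C5 carries a methylene group that leads to the methyl ester group. The step as drawn runs `O=C1CC[N+:2](=[CH2:4])[N-:8]1.COC(=O)C[C:5]#[CH:7]>>COC(=O)C[C:5]1=[CH:7][N:8]2C(=O)CC[N:2]2[CH2:4]1`. The step drawn here, read from left to right, is a 1,3-dipolar cycloaddition of an azomethine imine to an alkyne. Bonds C4-C5 and N8-C7 form, C4-N2 drops to a single bond, and the triple bond C5-C7 ends as a double bond. The product holds a new five-membered ring fused to the old one.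

The forecaster reasoned that the carbonyl group would only partly drain the charge on N8. The forecaster judged the dipole fairly reactive. The methylene group should insulate the ester from C5 and C7. The alkyne should therefore offer no low-lying orbital to pull the barrier down. C5 was expected to meet C4 less favourably than C7 would. The forecaster concluded that these points should push the barrier upward. The forecaster reasoned that two pi bonds would be traded for two new sigma bonds, and it expected the step to run downhill. The forecaster judged that the loss of dipole stabilisation would offset this only in part.

Unless something else is named, an energy here is an electronic energy at ωB97M-V/def2-TZVP on geometries from B3LYP-D3(BJ)/def2-SVP in the gas phase and a barrier is counted from the separated molecules. The saddle point lies at a barrier that comes to 7.4 kcal/mol in electronic energy above the separated molecules at ωB97M-V/def2-TZVP//B3LYP-D3(BJ)/def2-SVP in the gas phase. The blind forecast of 18.0 kcal/mol for the barrier in electronic energy above the separated molecules at ωB97M-V/def2-TZVP//B3LYP-D3(BJ)/def2-SVP in the gas phase came out 10.6 kcal/mol too high.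

The next kind of energy brings a barrier that comes to 9.0 kcal/mol in electronic energy with zero-point energy above the separated molecules at ωB97M-V/def2-TZVP//B3LYP-D3(BJ)/def2-SVP in the gas phase. The enthalpy of activation is the heat that must be taken up at constant pressure to bring the separated molecules to the saddle point. Here the step has a barrier that comes to 8.4 kcal/mol in enthalpy above the separated molecules at ωB97M-V/def2-TZVP//B3LYP-D3(BJ)/def2-SVP in the gas phase. Free energy then gives a barrier that comes to 22.4 kcal/mol in free energy (harmonic, 1 atm) above the separated molecules at ωB97M-V/def2-TZVP//B3LYP-D3(BJ)/def2-SVP in the gas phase. The treatment of the low modes leads to a barrier that comes to 22.8 kcal/mol in free energy (low modes after Grimme, 1 atm) above the separated molecules at ωB97M-V/def2-TZVP//B3LYP-D3(BJ)/def2-SVP in the gas phase. The change of standard state leads to a barrier that comes to 20.5 kcal/mol in free energy (harmonic, 1 M) above the separated molecules at ωB97M-V/def2-TZVP//B3LYP-D3(BJ)/def2-SVP in the gas phase. With both changes in place, the step shows a barrier that comes to 20.9 kcal/mol in free energy (low modes after Grimme, 1 M) above the separated molecules at ωB97M-V/def2-TZVP//B3LYP-D3(BJ)/def2-SVP in the gas phase.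

Now the level of theory. On the geometries optimised at B3LYP-D3(BJ)/def2-SVP, the saddle point's and those of the minima on both sides, the barrier in electronic energy above the separated molecules in the gas phase comes to 2.7 kcal/mol at B3LYP-D3(BJ)/def2-SVP, 2.1 kcal/mol at B3LYP-D3(BJ)/6-31G(d), 8.6 kcal/mol at M06-2X/def2-TZVP, 5.5 kcal/mol at PBE0-D3(BJ)/def2-TZVP and 7.4 kcal/mol at ωB97M-V/def2-TZVP. In one comparison, set against B3LYP-D3(BJ)/def2-SVP, B3LYP-D3(BJ)/6-31G(d)//B3LYP-D3(BJ)/def2-SVP moves the barrier, counted from the separated molecules, by 0.6 kcal/mol: the two values count as about the same; both barriers are in electronic energy in the gas phase. In a second, set against B3LYP-D3(BJ)/def2-SVP, PBE0-D3(BJ)/def2-TZVP//B3LYP-D3(BJ)/def2-SVP raises the barrier, counted from the separated molecules, by 2.8 kcal/mol; both barriers are in electronic energy in the gas phase. In a third, set against B3LYP-D3(BJ)/def2-SVP, M06-2X/def2-TZVP//B3LYP-D3(BJ)/def2-SVP raises the barrier, counted from the separated molecules, by 5.9 kcal/mol; both barriers are in electronic energy in the gas phase.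

The step leads to the product `COC(=O)CC1=CN2C(=O)CCN2C1`. The path ends with a -51.1 kcal/mol reaction energy in electronic energy between the minima at the two ends of the path at ωB97M-V/def2-TZVP//B3LYP-D3(BJ)/def2-SVP in the gas phase. It also carries a -51.3 kcal/mol reaction energy in electronic energy between the minima at the two ends of the path at B3LYP-D3(BJ)/def2-SVP in the gas phase. The step also has a -60.6 kcal/mol reaction energy in electronic energy between the separate, relaxed molecules of the two sides at ωB97M-V/def2-TZVP//B3LYP-D3(BJ)/def2-SVP in the gas phase. As for the reaction energy, the blind forecast of -52.0 kcal/mol for the reaction energy in electronic energy between the separate, relaxed molecules of the two sides at ωB97M-V/def2-TZVP//B3LYP-D3(BJ)/def2-SVP in the gas phase came out 8.6 kcal/mol too high.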